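Student: Which bonds change in this nitrile imine, and what am I to make of the reaction energy of the step?

Tutor: The groups at the reacting atoms stand in the drawing: `C[C:8]([CH3:1])=[CH:2][N-:3][N+:7]#[C:9]C1CCCC1>>C[C:8](=[CH2:1])/[CH:2]=[N:3]\[N:7]=[CH:9]\C1CCCC1`. C9 carries a cyclopentyl ring, and C1 is a methyl carbon that shares C8 with a second methyl group. As drawn, from left to right, this step is a [1,6] shift of hydrogen from a methyl group, cis to the dipole on the far carbon of the vinyl group, to the nitrile carbon of an N-vinyl nitrile imine, giving an azine. This shift is one of two rival steps of this nitrile imine, and this calculation does not show it to beat the other, ring closure to a 4H-pyrazole.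

The reactant, `C[C:8]([CH3:1])=[CH:2][N-:3][N+:7]#[C:9]C1CCCC1`, is the nitrile imine, with a formal plus charge on N7 and a formal minus charge on N3. The product, `[CH2:1]=[C:8](C)/[CH:2]=[N:3]\[N:7]=[CH:9]\C1CCCC1`, is the azine, with no formal charges. On the product side one bond is new, H1-C9, and one is gone, H1-C1. H1 crosses a chain of six atoms: C1, C8, C2, N3, N7 and C9. N7-C9 is a triple bond in the reactant and a double bond in the product. C2-N3 rises to a double bond, C8-C2 drops to a single bond, and C1-C8 rises to a double bond. C1 carries three hydrogens in the reactant and is a methylene end with two in the product. The nitrile carbon C9 has two neighbours in the reactant and three in the product, where H1 stands beside the cyclopentyl ring.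

Everything here is at B3LYP-D3(BJ)/def2-SVP in the gas phase, the geometries and harmonic frequencies too; the class is one in which one molecule becomes another; each reaction energy is the difference between the reactant and the product, each at its lowest located minimum: what the product side has, less what the reactant side has; each species counts as an ideal gas at 1 atm, 298.15 K; what is called the entropy term is minus the temperature times the change of entropy: plus where entropy is lost, minus where it is gained. This step's reaction energy is -17.4 kcal/mol in electronic energy and -16.2 kcal/mol in free energy: a correction of +1.2 kcal/mol. As many molecules come out as went in, so free motion is neither won nor lost to speak of: the entropy term alone comes to +1.0 kcal/mol; what is left of the correction, +0.2 kcal/mol, is zero-point energy and thermal enthalpy. Taking every class together, over 17,607 computed steps in which one molecule becomes another, none larger than 26 non-hydrogen atoms, the median of the corrections is +0.1 kcal/mol and four in five fall between -1.6 kcal/mol and +3.1 kcal/mol; so the rule by the count of molecules reads, for a step of no known class: its electronic reaction energy unchanged, with 3.0 kcal/mol as the margin. Counting this class alone, 99 steps give a median correction of +1.4 kcal/mol, four in five between +0.6 kcal/mol and +2.5 kcal/mol; the step told here stands inside that range. The class's own rule puts the reaction energy in free energy of a further step of the class at its electronic reaction energy plus 1.4 kcal/mol, margin 1.1 kcal/mol, the greatest distance from the median inside that range; at least four in five of the counted steps lie within it; both margins are on the correction between the two kinds of energy, neither on the level's own error; this class's margin exceeds half of its median correction (1.1 kcal/mol against 1.4 kcal/mol): four in five counted steps are corrected the same way, by anything from +0.6 kcal/mol to +2.5 kcal/mol, so the class's rule gives the sign rather than the amount. On this step the rule by the count of molecules adds nothing: -17.4 kcal/mol against -16.2 kcal/mol computed, 1.2 kcal/mol apart, inside the count's margin of 3.0 kcal/mol. With the class's median instead, -17.4 kcal/mol plus 1.4 kcal/mol makes -16.0 kcal/mol, 0.2 kcal/mol away from the computed -16.2 kcal/mol, inside the class's margin of 1.1 kcal/mol; here the class's rule comes nearer.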